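`CC(=O)c1ccc([S@:2]([CH2:5][CH:4]=[CH2:6])=[O:7])cc1`

Which atoms make up the ring in which the bonds change? At the saddle point the reacting atoms form a ring of five: S2, C5, C4, C6 and O7.

What does the step look like as drawn? It is `CC(=O)c1ccc([S@:2]([CH2:5][CH:4]=[CH2:6])=[O:7])cc1>>CC(=O)c1ccc([S:2][O:7][CH2:6][CH:4]=[CH2:5])cc1`.

As drawn, from left to right, this step is a [2,3]-sigmatropic rearrangement of an allylic sulfoxide or selenoxide (the Mislow-Evans type).

What is the starting molecule? It is the allylic sulfoxide `[CH2:6]=[CH:4][CH2:5][S@:2](=[O:7])c1ccc(C(C)=O)cc1`. Its sulfur, S2, is a stereocentre as drawn and carries three groups: O7 through a double bond, the allyl chain through C5, and a benzene ring. That benzene ring bears an acetyl group para to S2, and the acetyl group is the same on both sides of the arrow.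

What sits on the reacting carbons? C5 is a methylene group bound to S2. C4 bears one hydrogen. C6 is a methylene end, joined to C4 by a double bond. The allyl chain carries no substituent on any of these three carbons, and O7 is bound to S2 alone.

Which bonds change? One bond forms and one breaks: C6-O7 forms, and C5-S2 breaks. The other three links of the ring change their order as drawn: C4-C5 rises to a double bond, C6-C4 drops to a single bond, and S2-O7 drops to a single bond. All five changes belong to the same step.

What is new in the product? The product is the sulfenate ester `[CH2:5]=[CH:4][CH2:6][O:7][S:2]c1ccc(C(C)=O)cc1`. O7 now bears S2 and C6 through single bonds, S2 bears O7 and the benzene ring, and the allyl chain is attached through C6, with C5 as its new methylene end.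

B3LYP-D3(BJ)/def2-SVP, gas phase, for energies, geometries and harmonic frequencies alike; in this class one molecule passes through the saddle point, and both barriers count from the reactant at its lowest located minimum.

The energy that vibrations keep at absolute zero, the zero-point energy, differs between starting point and saddle point: that difference is added.

This reaction's barrier: 11.0 kcal/mol in electronic energy, 10.4 kcal/mol with zero-point energy; the correction is -0.6 kcal/mol.

Four in five of 114 counted reactions of the class show a correction from -1.0 kcal/mol to -0.5 kcal/mol, median -0.7 kcal/mol.

Among these reactions a correction of -0.7 kcal/mol brought the electronic barrier to the one with zero-point energy, within a margin of 0.3 kcal/mol, in at least four cases in five.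

11.0 kcal/mol less 0.7 kcal/mol leaves 10.3 kcal/mol; computed: 10.4 kcal/mol; the gap, 0.1 kcal/mol, lies inside the margin. With the geometries unchanged, a better level, ωB97M-V/def2-TZVP, gives this step an electronic barrier of 23.4 kcal/mol.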